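`Clc1cccc[c:7]1[N+:5]#[C-:3]`

One bond to make and one to break, C7-C3 and C7-N5: that is the whole job in `Clc1cccc[c:7]1[N+:5]#[C-:3]>>Clc1cccc[c:7]1[C:3]#[N:5]`. The step drawn here, read from left to right, is a rearrangement of an isocyanide to a nitrile.

The starting material is a benzene ring with two substituents on neighbouring carbons. A chlorine stands on one ring carbon, and the ring carbon right next to it, C7, carries the isocyanide group. C7 has no hydrogen. Its ring neighbours are the carbon bearing the chlorine on one side and a carbon bearing a hydrogen on the other. The remaining ring carbons each bear one hydrogen as well, four ring hydrogens in all.

The isocyanide group is a unit of two atoms, and what I look at is which end of that unit holds the ring. Here the ring holds it by the nitrogen: C7 is bonded to N5, and N5 is joined by a triple bond to C3. C3 stands at the free end of the group and has no other substituent. As drawn, N5 bears a formal positive charge and C3 a formal negative charge, so the group as a whole carries no net charge, and neither does the molecule.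

There is no second reactant and no reagent: one molecule goes in, one comes out, with the same atoms. The chlorine and its ring carbon appear in neither of the bonds that change.

What is new in the product is the bond from C7 to C3: C3 now bears the ring and the triple bond to N5, N5 is the free end of a cyano group, and no formal charges remain.

The geometries come from B3LYP-D3(BJ)/def2-SVP; the barriers, electronic energies in the gas phase, count from the reactant at its lowest located minimum. Between B3LYP/def2-SVP and B3LYP-D3(BJ)/def2-SVP this step's barrier moves by +0.2 kcal/mol: from 41.7 kcal/mol to 41.9 kcal/mol. Over 192 steps of the class, computed alike, that change has a median of +0.2 kcal/mol; its middle eight tenths run from -0.1 kcal/mol to +0.4 kcal/mol: this step lies inside that span. Between B3LYP/def2-SVP and B3LYP-D3(BJ)/def2-SVP the class's median move is small, +0.2 kcal/mol: on a next step of this class computed alike it is the allowance that counts: 0.3 kcal/mol around the barrier at B3LYP/def2-SVP with the median added, as in eight of ten or more of these steps. Held against this step: the sum, 41.9 kcal/mol, lies 0.0 kcal/mol from the barrier at B3LYP-D3(BJ)/def2-SVP, 41.9 kcal/mol: inside the allowance.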